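How high is the barrier for this rearrangement, and what happens to the bonds on the way over it?

Start with the ring of six reacting atoms at the saddle point, a boat in the calculation, and take those atoms from the reaction as drawn: `N#Cc1ccc([C@H:4]([O:9][CH:6]=[CH2:5])[CH:7]=[CH2:8])cc1>>N#Cc1ccc(/[CH:4]=[CH:7]/[CH2:8][CH2:5][CH:6]=[O:9])cc1`. The reactant holds the same six atoms as an open chain, running C5, C6, O9, C4, C7, C8. C5 and C8 are its two ends, and each is a methylene carbon at the end of a double bond. C5-C6 is one of these double bonds and C7-C8 is the other. O9 is the ether oxygen, held by single bonds to C6 and C4. C4 is the stereocentre of the reactant: it carries a hydrogen, O9, C7 and an aryl ring, and the cyano group stands para to C4 on that ring. The aryl ring and the cyano group stay outside the list of changing bonds.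

Now follow the electrons around the six atoms. C5-C8 forms, and this new carbon-carbon bond joins the two ends of the chain. On the opposite side, O9-C4 breaks, and the chain opens at the oxygen. The bonds between them shift in the same step: C6-O9 rises to a double bond, C4-C7 rises to a double bond, C5-C6 drops to a single bond and C7-C8 drops to a single bond. So one bond forms, one breaks and four change their order.

Read the product from its oxygen. O9 is now the carbonyl oxygen of an aldehyde at C6, and C6 leads through C5 and C8 to C7. C7 and C4 share a trans double bond as drawn, with the aryl ring on C4, which is an alkene carbon here and no stereocentre. The structure of the step is now clear, and the height of its barrier is the next question.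

No structure was relaxed in a solvent: each number there rests on single points at the gas-phase geometries and is set against the gas phase; energies are electronic, at B3LYP-D3(BJ)/def2-SVP, the barrier counted from the minimum at the reactant end of the path; 0.5 kcal/mol or less counts as about the same. For this rearrangement the calculation gives a barrier of 26.8 kcal/mol in the gas phase. Acetonitrile lowers the barrier by 1.9 kcal/mol in the conductor-like model and lowers it by 1.9 kcal/mol in SMD. Toluene lowers the barrier by 1.0 kcal/mol in the conductor-like model and lowers it by 1.2 kcal/mol in SMD. Of the two solvents in the conductor-like model, acetonitrile gives the lower barrier, by 0.9 kcal/mol. Charges are IAO charges. The labelled atoms are the stereocentre carbon C4, the vinyl carbons C5 and C6, the alkene carbons C7 and C8 and the ether oxygen O9, and at them C5-C8 forms, O9-C4 breaks, C6-O9 and C4-C7 rise to double bonds, and C5-C6 and C7-C8 drop to single bonds. Signs aside, the labelled atoms bear about as much charge at the transition state as at the reactant end of the path. Take 100 steps computed alike whose labelled atoms bear about as much charge, signs aside, at the transition state: acetonitrile in the conductor-like model lowers the barrier in 51 of them, leaves it about the same in 33 and raises it in 16; this step is among the 51 with the lower barrier; in SMD acetonitrile lowers this step's barrier.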